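One partner, `C/[N+:2]([CH2-:9])=[CH:7]\C#N`, is an azomethine ylide. N2 bears a methyl group and a formal positive charge; C7, joined to N2 by a double bond as drawn, carries one hydrogen and a cyano group; C9 is a methylene end with a formal negative charge. The other partner, `O=C(C(F)(F)F)[CH:8]=[CH2:5]`, is a vinyl ketone. C5 is the terminal methylene of its carbon-carbon double bond, and C8, the neighbouring carbon, carries one hydrogen and the carbonyl group, whose carbon in turn holds a trifluoromethyl group. The two ends of the ylide differ as drawn: the cyano group stands on C7, and C9 has no group beyond its two hydrogens. The two alkene carbons differ in the same way: the carbonyl group stands on C8, and C5 has hydrogens alone.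

The product as drawn is `C[N:2]1[CH2:9][C@H:8](C(=O)C(F)(F)F)[CH2:5][C@H:7]1C#N`, a pyrrolidine whose five-membered ring runs N2, C9, C8, C5, C7 and back to N2. Reading the connections off that ring, C7 is bonded to C5 and C9 to C8, so the cyano-bearing end of the ylide has met the terminal methylene of the ketone, and the unsubstituted methylene end has met the carbon that carries the carbonyl group. Two bonds form, C7-C5 and C9-C8, and C5-C8 and N2-C7 each drop to a single bond. The groups stay where they stood: the methyl group on N2, the cyano group on C7, the trifluoroacetyl group on C8. C5 lies between the two substituted ring carbons, and the product is drawn with a defined configuration at C7 and at C8. The formal charges of the ylide are gone in the ring, which is neutral as drawn. The saddle point between these two ends of the step has the shape exo, with the ketone's carbonyl group s-trans to the reacting C5-C8 double bond.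

Energies are electronic, at B3LYP-D3(BJ)/def2-SVP; the barrier is counted from the complex of the two partners; each number in a solvent rests on single points at the gas-phase geometries and is set against the gas phase; 0.5 kcal/mol or less counts as about the same. For this exo transition state, with its carbonyl group s-trans, the calculation gives a barrier of 0.4 kcal/mol in the gas phase. The conductor-like model lowers the barrier by 0.2 kcal/mol in acetonitrile and lowers it by 0.1 kcal/mol in toluene: both count as about the same as in the gas phase. SMD lowers the barrier by 0.2 kcal/mol in acetonitrile and leaves it unchanged to the tenth of a kcal/mol in toluene: both count as about the same as in the gas phase. Which of the two continuum models is used, the conductor-like one or SMD, moves the barrier by no more than 0.5 kcal/mol for either solvent. By charge is meant the IAO charge. The labelled atoms are N2, C7 and C9 of the ylide and C5 and C8 of the ketone: C7-C5 and C9-C8 form, and C5-C8 and N2-C7 each drop to a single bond. The labelled atoms bear about as much charge, whatever its sign, at the transition state as at the reactant end of the path. In every 100 steps computed alike whose labelled atoms bear about as much charge, signs aside, at the transition state, acetonitrile in the conductor-like model lowers the barrier in 51, raises it in 16 and leaves it about the same in 33: this step belongs to the 33 with about the same barrier; in SMD acetonitrile leaves this step's barrier about the same.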